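Across this step every bond stays in place, every ring stays intact, and each stereocentre keeps the configuration drawn for it. That holds for `C1CC(NC([C@H:4]([N:5]([CH2:3]c2ccco2)[C:1](C#C)=[O:2])c2c(F)cccc2)=O)CC1`, case A, and equally for `O=[N+](c1cn2c(OC[C@@H:7]([N:10]([CH2:9]c3ccc(OC(F)(F)F)cc3)[C:11](=[O:6])[c:8]3cccc(c3)Cl)C2)n1)[O-]`, case B. In each the step is a rotation around the bond from carbon to nitrogen in a tertiary amide. Reading outward from the moving bond, the drawings share a pattern: the carbonyl carbon carries its oxygen, and the nitrogen carries a methylene group leading to an aromatic ring, together with a methine carbon that is a stereocentre. Both energies and geometries stem from OrbMol v2 (a neural network potential). The drawings part at the remaining substituent of the carbonyl carbon: C1 bears an ethynyl group, whereas C11 bears a chlorophenyl ring through C8. They part on nitrogen as well. In case A, C3 leads to a furan ring, and C4 is an open-chain carbon bearing a fluorophenyl ring and a secondary amide with a cyclopentyl group. In case B, C9 leads to a benzene ring with a trifluoromethoxy group, and C7 is a member of a ring containing oxygen, fused to an imidazole ring bearing a nitro group.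

The carbonyl oxygen serves as the marker for following the turn, beginning with the ethynyl amide. The side of O2 of case A is held by C4 at the outset and by C3 at the finish. C1-N5 of case A is 1.37 Å at the outset, 1.42 Å at the top and 1.37 Å at the finish. The chlorophenyl amide follows the same scheme of points. The side of O6 of case B is held by C7 at the outset and by C9 at the finish. At the outset C11-N10 of case B is 1.37 Å, at the top 1.44 Å, at the finish 1.38 Å. A turn about C11-C8 of case B comes with the motion. That bond joins the carbonyl carbon to the chlorophenyl ring.

The potential mimics ωB97M-V with def2-TZVPD. The energies follow on that footing. Gas-phase electronic energy is meant, counted from the first minimum. The computation shows a 20.6 kcal/mol barrier for case A and a climb of 13.4 kcal/mol to the saddle point for case B. Each barrier comes from one starting conformer only. The end minus the start of case A comes to 0.5 kcal/mol, and the two count as level. Counted from the start, the final form of case B is 4.2 kcal/mol higher. The barrier of case A is 7.2 kcal/mol higher than that of case B. That gap belongs to the pair as drawn, with all their substituents in place. The molecules differ in more than the groups beside the axis. Each figure also belongs to the path that was traced for its molecule. One saddle point was found per molecule, and others may exist.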